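I start from the bonds in `CC(=O)[C:3](C)=[N+:7]=[N-:8].C[C:5]#[C:9]c1ccccn1>>CC(=O)[C@:3]1(C)[N:7]=[N:8][C:5](C)=[C:9]1c1ccccn1`. C3-C9 forms. N8-C5 forms. C3-N7 drops to a single bond. C9-C5 is a triple bond on the left and a double bond on the right. C3, N7, N8, C5 and C9 now sit in a ring of five atoms. C3 carries a methyl group and an acetyl group on both sides of the arrow. C9 keeps the pyridine ring, and C5 keeps its methyl group.

As drawn, from left to right, this step is a 1,3-dipolar cycloaddition of a diazo compound to an alkyne.

Now, what do I want to know? How high is the climb to the saddle point? Which number do I mean by that? How far does it move when I change the kind of energy, and how far when I change the level or the medium? Where does the step end?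

I need a convention before any number. What follows is electronic energy at ωB97M-V/def2-TZVP on geometries from B3LYP-D3(BJ)/def2-SVP in the gas phase, with each barrier counted from the separated molecules, wherever nothing else is named. On this convention the climb comes out as a 16.3 kcal/mol barrier at ωB97M-V/def2-TZVP//B3LYP-D3(BJ)/def2-SVP in the gas phase, in electronic energy, above the separated molecules.

That is my starting number. Now I go through the kinds of energy, one term at a time. With the zero-point term in, I have a 17.1 kcal/mol barrier at ωB97M-V/def2-TZVP//B3LYP-D3(BJ)/def2-SVP in the gas phase, in electronic energy with zero-point energy, above the separated molecules. With enthalpy I have a 16.6 kcal/mol barrier at ωB97M-V/def2-TZVP//B3LYP-D3(BJ)/def2-SVP in the gas phase, in enthalpy, above the separated molecules.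

The free energy of activation is the Gibbs energy of the saddle point minus that of the separated molecules, at a given temperature and standard state. The harmonic treatment gives a 31.1 kcal/mol barrier at ωB97M-V/def2-TZVP//B3LYP-D3(BJ)/def2-SVP in the gas phase, in free energy (harmonic, 1 atm), above the separated molecules. For scale, going from electronic energy to free energy (harmonic, 1 atm) at B3LYP-D3(BJ)/def2-SVP in the gas phase raises the barrier, counted from the separated molecules, by 14.8 kcal/mol.

Next I treat the low modes differently. After Grimme I get a 31.4 kcal/mol barrier at ωB97M-V/def2-TZVP//B3LYP-D3(BJ)/def2-SVP in the gas phase, in free energy (low modes after Grimme, 1 atm), above the separated molecules. Then I change the standard state. I write down a 29.2 kcal/mol barrier at ωB97M-V/def2-TZVP//B3LYP-D3(BJ)/def2-SVP in the gas phase, in free energy (harmonic, 1 M), above the separated molecules and a 29.5 kcal/mol barrier at ωB97M-V/def2-TZVP//B3LYP-D3(BJ)/def2-SVP in the gas phase, in free energy (low modes after Grimme, 1 M), above the separated molecules.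

Now I hold the geometries still and change only the level. The barrier in electronic energy above the separated molecules in the gas phase, always with the saddle point and the minima on both sides as optimised at B3LYP-D3(BJ)/def2-SVP, comes to 12.2 kcal/mol at B3LYP-D3(BJ)/def2-SVP, 22.8 kcal/mol at B3LYP/6-31G(d), 15.2 kcal/mol at PBE0-D3(BJ)/def2-TZVP and 16.3 kcal/mol at ωB97M-V/def2-TZVP. I set two of these against the reference. With B3LYP-D3(BJ)/def2-SVP as the reference, B3LYP/6-31G(d)//B3LYP-D3(BJ)/def2-SVP gives a barrier, counted from the separated molecules, that is 10.6 kcal/mol higher, in electronic energy in the gas phase. With B3LYP-D3(BJ)/def2-SVP as the reference, PBE0-D3(BJ)/def2-TZVP//B3LYP-D3(BJ)/def2-SVP gives a barrier, counted from the separated molecules, that is 3.0 kcal/mol higher, in electronic energy in the gas phase.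

The medium comes last, with the same saddle point. One solvent, two continuum models: at B3LYP-D3(BJ)/def2-SVP, in electronic energy, a conductor-like polarizable continuum model of toluene in place of the gas phase raises the barrier, counted from the separated molecules, by 1.6 kcal/mol, and at B3LYP-D3(BJ)/def2-SVP, in electronic energy, the SMD (solvation model based on density) continuum model of toluene in place of the gas phase raises the barrier, counted from the separated molecules, by 2.1 kcal/mol. The other solvent, again two models: at B3LYP-D3(BJ)/def2-SVP, in electronic energy, a conductor-like polarizable continuum model of acetonitrile in place of the gas phase raises the barrier, counted from the separated molecules, by 3.0 kcal/mol, and at B3LYP-D3(BJ)/def2-SVP, in electronic energy, the SMD (solvation model based on density) continuum model of acetonitrile in place of the gas phase raises the barrier, counted from the separated molecules, by 3.1 kcal/mol.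

Where does the step lead? The step has a reaction energy of -38.6 kcal/mol at B3LYP-D3(BJ)/def2-SVP in the gas phase, in electronic energy, between the minima at the two ends of the path. The path has a reaction energy of -44.5 kcal/mol at ωB97M-V/def2-TZVP//B3LYP-D3(BJ)/def2-SVP in the gas phase, in electronic energy, between the minima at the two ends of the path.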